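What can be taken on trust before any energy is known? Only the drawing, so that is the place to begin. The starting structure is `C[C:4](=[CH2:3])[O:1][CH2:2]/[CH:9]=[CH:7]/c1ccc(Cl)cc1`. C4 carries a methyl group and the oxygen O1, and its double bond runs to the methylene end C3. O1 links C4 to a second methylene, C2. C2 is joined to C9, and C9 is double-bonded to C7, with that double bond drawn trans. C7 bears a hydrogen and the para-chlorophenyl group. The two carbons that have to meet are therefore C3, which holds only hydrogens besides C4, and C7, which holds the aryl group.

The change as drawn is `C[C:4](=[CH2:3])[O:1][CH2:2]/[CH:9]=[CH:7]/c1ccc(Cl)cc1>>C[C:4]([CH2:3][C@H:7](c1ccc(Cl)cc1)[CH:9]=[CH2:2])=[O:1]`. C3-C7 forms and O1-C2 breaks. C4-O1 rises to a double bond, C2-C9 rises to a double bond, C3-C4 drops to a single bond and C9-C7 drops to a single bond. In the product `[CH2:2]=[CH:9][C@H:7]([CH2:3][C:4](C)=[O:1])c1ccc(Cl)cc1`, C7 carries the aryl group, a hydrogen, C3 and C9, and C4 is a ketone carbon bearing the methyl group.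

Where, then, is the fork? The bonds offer none: both paths start from the same structure, make and break the same bonds, and end in the same product. The paths differ by name, chair and boat. At the saddle point, the six atoms of the ring in which the bonds form and break, O1, C2, C9, C7, C3 and C4, lie roughly as in the chair form of cyclohexane on one path and as in its boat form on the other.

What would one expect from the structures alone? The forecaster thought that the methyl group on C4 would not discriminate between the paths. It reasoned that the para-chlorophenyl group on C7 would be the substituent that mattered. The forecaster expected that the trans double bond would keep this group clear of the C4 end in the chair. The boat should eclipse the two ends of the ring and should force the aryl group closer to the C4 end. Contact between the arene face and the new double bond might give the boat a small return, but the forecaster judged that this would trim the margin and would leave it standing. The forecaster expected that the chair path would have the lower barrier, and it also guessed a size for the gap between the two.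

Any height needs a convention: unless the sentence names something else, read every energy as electronic energy at ωB97M-V/def2-TZVP on geometries from B3LYP-D3(BJ)/def2-SVP in the gas phase and every barrier as measured from the reactant at its lowest located minimum. On the ordering of the two saddle points, the blind forecast that the chair path would have the lower barrier holds: the barrier in electronic energy above the reactant at its lowest located minimum at ωB97M-V/def2-TZVP//B3LYP-D3(BJ)/def2-SVP in the gas phase on the boat path, 35.6 kcal/mol, is higher than that on the chair path, 32.7 kcal/mol. The blind forecast of 4.0 kcal/mol for the gap by which the chair path would lie below the other, both barriers taken in electronic energy above the reactant at its lowest located minimum at ωB97M-V/def2-TZVP//B3LYP-D3(BJ)/def2-SVP in the gas phase, came out 1.1 kcal/mol too large, which counts as a hit.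

What, then, is the standing of the two paths? The chair path is favoured over the boat path, of the paths computed, and the barrier in electronic energy above the reactant at its lowest located minimum at ωB97M-V/def2-TZVP//B3LYP-D3(BJ)/def2-SVP in the gas phase of the chair path lies 2.9 kcal/mol below that of the boat path.

Where do the two saddle points stand along their paths? Any answer needs a definition: by bond order is meant the Wiberg bond order in the IAO basis, by charge the IAO charge, at B3LYP-D3(BJ)/def2-SVP. The transition state is central in both paths.

Which drawn bond has moved further on each path? O1-C2 is further along than C3-C7 at the chair transition state. Does the boat tell another story on that point? At the boat transition state, C3-C7 is less advanced than O1-C2.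

Do progress and charges part the two saddle points? The two paths are about the same in the mean share of their change in bond order that the two forming and breaking bonds have made, the charge on C3, the charge on O1, the charge on C2 and the charge on C7, all at the transition state. A separate measure does part them: the synchronicity at the chair transition state, 0.69, is larger than that at the boat transition state, 0.62.

Does anything separate the paths once the common product is reached? The reaction energy in electronic energy between the reactant and the product, each at its lowest located minimum at ωB97M-V/def2-TZVP//B3LYP-D3(BJ)/def2-SVP in the gas phase on the boat path, -17.3 kcal/mol, and that on the chair path, -17.3 kcal/mol, are about the same.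

How far does the gap hang on the method? For a second reading, the barrier in electronic energy above the reactant at its lowest located minimum at B3LYP-D3(BJ)/def2-SVP in the gas phase on the chair path, 27.5 kcal/mol, is lower than that on the boat path, 29.4 kcal/mol.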